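In `C/[C:8](C(N)=O)=[N:7]/[CH:6]=O>>C[CH:8](C(N)=O)[N:7]=[C:6]=O` the bond to be made is C8-H6 and the bond to be broken is C6-H6. In this step a carbon-hydrogen bond forms, a carbon-hydrogen bond breaks, a carbon-nitrogen single bond becomes a double bond and a carbon-nitrogen double bond becomes a single bond; the steps of its class, steps that start from one molecule, taken from two public data sets and computed anew, all share this pattern of bonds between the same elements. For the class it counts which bonds change and which of them share an atom, nothing else in the molecule; no member has more than 8 non-hydrogen atoms.

What does the reactant look like around these bonds? It is an open-chain molecule with no ring. C8 bears a methyl group and a primary amide group, and a double bond joins it to N7. N7 has a single bond to C6. C6 is a formyl carbon: it bears a double bond to oxygen and the hydrogen H6.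

Where does H6 stand at each end of the step? It is bonded to C6 in the reactant and to C8 in the product. N7 lies between these two carbons, and C8 bears no hydrogen in the reactant.

What becomes of the two bonds to N7? C6-N7 rises to a double bond, and C8-N7 drops to a single bond.

Which atoms make up the saddle point's ring? H6, C6, N7 and C8 form a ring of four atoms there.

What is new in the product? `C[CH:8]([N:7]=[C:6]=O)C(N)=O` has an isocyanate group, in which C6 bears two double bonds, one to N7 and one to oxygen, and no hydrogen. C8 is now a saturated carbon, and H6 is its new substituent.

Both barriers count from the minimum at the reactant end of the path, at B3LYP-D3(BJ)/def2-SVP, with geometries and harmonic frequencies of that level, as an ideal gas at 298.15 K and 1 atm; in this class one molecule passes through the saddle point. Zero-point energy, thermal enthalpy and entropy all change on the way up; the first two changes, and minus the temperature times the third, make the electronic barrier a free energy of activation. The electronic barrier of this step, 64.7 kcal/mol, becomes 61.2 kcal/mol in free energy: the correction amounts to -3.5 kcal/mol. 46 steps counted for the class: a median correction of -3.7 kcal/mol, four in five between -4.7 kcal/mol and -2.5 kcal/mol; this step's correction lies inside that range. On a further step of the class take 3.7 kcal/mol off the electronic barrier and keep a margin of 1.2 kcal/mol: that held in at least four of five counted steps. Applied here the rule yields 61.0 kcal/mol, the calculation 61.2 kcal/mol; that leaves 0.2 kcal/mol, which is inside the margin.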